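Which groups sit on or next to the reacting atoms? The step is drawn as `CC[C@@H:7]([C:5](C)=[O:4])[Si:8](C)(C)C>>CC/[CH:7]=[C:5](/C)[O:4][Si:8](C)(C)C`. As drawn, from left to right, this step is a 1,3-shift of a silyl group from carbon to oxygen.

What does the reactant carry at carbon? C7 bears four different substituents: an ethyl group, a hydrogen, the silicon atom Si8 and the carbonyl carbon C5. The drawing marks C7 as a stereocentre. Next to it, C5 bears a methyl group and a double bond to O4, which gives C7 an acetyl group.

What does the reactant carry at silicon and oxygen? Si8 bears three methyl groups, and C7 is its fourth substituent. O4 is bonded to C5 alone. The reactant is a neutral ketone, and no atom in it carries a formal charge.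

How are the reacting atoms linked as drawn? They form an open chain of four atoms: Si8 is bonded to C7, C7 to C5, and C5 to O4. Si8 and O4 stand at the two ends of this chain, and the reactant has no bond between them.

Which bonds change between these atoms? Si8-O4 forms. Si8-C7 breaks. C7-C5 rises to a double bond. C5-O4 drops to a single bond.

What is new in the product? The product `CC/[CH:7]=[C:5](/C)[O:4][Si:8](C)(C)C` is also neutral. Its new features are a silicon-oxygen bond and a carbon-carbon double bond. O4 now bears Si8 and C5. C5 bears O4, its methyl group and the double bond to C7. C7 bears the ethyl group, a hydrogen and that double bond. Si8 bears its three methyl groups and O4.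

Counted from the reactant at its lowest located minimum: electronic energies, gas phase, geometries from B3LYP-D3(BJ)/def2-SVP throughout.

Between B3LYP-D3(BJ)/def2-SVP and ωB97M-V/def2-TZVP this step's barrier moves by -3.7 kcal/mol: from 37.8 kcal/mol to 34.1 kcal/mol.

Over 118 steps of the class, computed alike, that change has a median of -3.5 kcal/mol; its middle eight tenths run from -4.1 kcal/mol to -2.7 kcal/mol: this step lies inside that span.

In eight of ten or more of these steps the class's median, added to the barrier at B3LYP-D3(BJ)/def2-SVP, gave the barrier at ωB97M-V/def2-TZVP to within 0.8 kcal/mol: on a next step of the class computed alike allow for that much.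

On this step itself 37.8 kcal/mol with the median added gives 34.3 kcal/mol, 0.2 kcal/mol from the 34.1 kcal/mol at ωB97M-V/def2-TZVP: within that allowance; taken as it is, the barrier at B3LYP-D3(BJ)/def2-SVP misses that at ωB97M-V/def2-TZVP by 3.7 kcal/mol; this step is itself among the 118 steps counted.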